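What exactly changes, atom by atom, when diazomethane meets this alkyne?

Let us read the groups off the drawing, `[CH2:1]=[N+:2]=[N-:4].N#Cc1cccc([C:9]#[CH:8])c1>>N#Cc1cccc([C:9]2=[CH:8][N:4]=[N:2][CH2:1]2)c1`: C1 is a methylene end carrying two hydrogens, C8 carries one hydrogen, and C9 carries a benzene ring. As drawn, from left to right, this step is a 1,3-dipolar cycloaddition of a diazo compound to an alkyne.

On the left, diazomethane, `[CH2:1]=[N+:2]=[N-:4]`, is the chain C1, N2, N4, with a formal positive charge on N2 and a formal negative charge on N4. The other molecule, `[CH:8]#[C:9]c1cccc(C#N)c1`, is a terminal alkyne on a benzene ring, and that ring also bears a cyano group, meta to the alkyne. On the right stands a single molecule, `N#Cc1cccc([C:9]2=[CH:8][N:4]=[N:2][CH2:1]2)c1`, whose new ring has five atoms, C1, C9, C8, N4 and N2. Two bonds are new: C1-C9 joins the methylene carbon to the alkyne carbon that bears the benzene ring, and N4-C8 joins the terminal nitrogen to the alkyne carbon that bears hydrogen. C1-N2 drops to a single bond, and C9-C8, a triple bond on the left, is a double bond in the product. The formal charges on N2 and N4 are gone.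

Reaction energies are differences between the separate, relaxed molecules of the two sides; the energies are electronic, in the gas phase; only the level of the energy changes: the geometries are those of B3LYP-D3(BJ)/def2-SVP. This step's reaction energy is -49.2 kcal/mol at B3LYP/def2-SVP and -54.7 kcal/mol at B3LYP-D3(BJ)/def2-SVP: a shift of -5.5 kcal/mol. Within the class, over 479 counted steps, shifts run from -9.5 kcal/mol to -5.5 kcal/mol in eight cases of ten, with a median of -7.3 kcal/mol; this step is among those counted and lies at the upper end of that span. Given a further step of the class, its reaction energy at B3LYP/def2-SVP less 7.3 kcal/mol stands for the one at B3LYP-D3(BJ)/def2-SVP; the margin is 2.2 kcal/mol, as far as that span reaches from the median; that margin is on the change of level alone. For this step the rule yields -49.2 kcal/mol less 7.3 kcal/mol, that is -56.5 kcal/mol, where B3LYP-D3(BJ)/def2-SVP gives -54.7 kcal/mol; 1.8 kcal/mol apart, inside the margin.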